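Bonds to make and break in `CC(=O)N(C)[C@H]1C[C@@:7]2(C)[N:4]=[N:8][C@@H:2]1[N:3]=[N:5]2>>CC(=O)N(C)[C@H]1C[C:7](C)=[N:4][N:8]=[CH:2]1.[N:3]#[N:5]`: the two that break are C7-N5 and N3-C2, and the ones made are extra bonds between atoms already joined on the left. As drawn, from left to right, this step is a retro-Diels-Alder loss of dinitrogen from the bicyclic adduct of an azine and an alkene.

Left side: one molecule, `CC(=O)N(C)[C@H]1C[C@:7]2(C)[N:5]=[N:3][C@H:2]1[N:8]=[N:4]2`, bicyclic, with C7 and C2 as its bridgeheads. C7 carries a methyl group and C2 a hydrogen. One bridge is N4 and N8, doubly bonded to each other, with N4 bonded to C7 and N8 bonded to C2. Another bridge is N3 and N5, also doubly bonded, with N5 on C7 and N3 on C2. The remaining bridge is all carbon: a methylene on C7, then a ring carbon on C2 that holds one hydrogen and the amide nitrogen, which in turn bears a methyl group and an acetyl group.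

Right side: two molecules. The ring product is `CC(=O)N(C)[C@@H]1[CH:2]=[N:8][N:4]=[C:7](C)C1`, six-membered, with two neighbouring nitrogens. The other molecule is `[N:3]#[N:5]`, dinitrogen, made of N3 and N5. C7-N4 rises to a double bond. C2-N8 rises to a double bond. N8-N4 drops to a single bond. N5-N3 rises to a triple bond.

Reaction energies are differences between the separate, relaxed molecules of the two sides; both levels are run on one set of geometries, from B3LYP-D3(BJ)/def2-SVP; the comparison is of electronic energies in the gas phase. The reaction energy of this step is -38.3 kcal/mol at M06-2X/def2-TZVP, -36.3 kcal/mol at ωB97M-V/def2-TZVP: a shift of +2.0 kcal/mol. For this class (538 counted steps), the shift has a median of +2.1 kcal/mol, eight of ten from +1.8 kcal/mol to +2.5 kcal/mol; this step, one of those counted, lies inside that span. For a further step of this class, the reaction energy at ωB97M-V/def2-TZVP is estimated as the one at M06-2X/def2-TZVP plus 2.1 kcal/mol, usually to within 0.4 kcal/mol, that span's farthest reach from its median; it is the shift's spread that the margin measures: how near either level comes to the true value is another matter. Applied to this step, the rule turns -38.3 kcal/mol into -36.2 kcal/mol (plus 2.1 kcal/mol), against -36.3 kcal/mol at ωB97M-V/def2-TZVP; the difference, 0.1 kcal/mol, is inside the margin.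

How often such an estimate holds was counted on some computed cases of the class; for further cases it may hold less often.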